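Which bonds change in the step `COC[C:8]1=[CH:9][CH:7]=[CH:5][C@H:1]1[B:3](C)C>>COC[C:8]1=[CH:1][C@H:5]([B:3](C)C)[CH:7]=[CH:9]1`, and what barrier does it have?

The boron atom B3 carries two methyl groups and is bonded to C1, a ring carbon that also bears one hydrogen. The two ring neighbours of C1 are C5, which bears one hydrogen, and C8, which bears the methoxymethyl group and no hydrogen. As drawn, from left to right, this step is a [1,5]-sigmatropic shift of a boryl group around a cyclopentadiene ring.

The reactant is a cyclopentadiene: a five-membered carbon ring with two double bonds and one ring carbon that has four single bonds. Going round the ring from C1, the atoms are C8, C9, C7 and C5, and C5 is joined back to C1. C9 and C7 each bear one hydrogen. C9-C8 and C5-C7 are the two double bonds of the reactant, while C1-C8 and C7-C9 are drawn single.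

At boron, one bond is exchanged for another: B3-C1 breaks and B3-C5 forms. The two methyl groups stay on boron. Four ring bonds change their order in the same step: C1-C8 rises to a double bond, C7-C9 rises to a double bond, C5-C7 drops to a single bond and C9-C8 drops to a single bond. The product is a cyclopentadiene with C1-C8 and C7-C9 as its double bonds. C5 is now its ring carbon with four single bonds, bearing the boryl group and one hydrogen, and C1 now bears one hydrogen and no boron. The methoxymethyl group remains on C8.

Electronic energies in the gas phase, barriers from the reactant at its lowest located minimum; both levels on geometries from B3LYP-D3(BJ)/def2-SVP. Between B3LYP/def2-SVP and B3LYP-D3(BJ)/def2-SVP this step's barrier moves by +1.7 kcal/mol: from 4.7 kcal/mol to 6.4 kcal/mol. Its class, 44 steps computed alike, has a median of +0.1 kcal/mol for that change, with eight of ten from -0.9 kcal/mol to +0.8 kcal/mol: this step lies over the upper end of that span. The class's median move, +0.1 kcal/mol, is small: what counts on a next step of this class computed alike is the allowance: the barrier at B3LYP/def2-SVP with the median added came within 1.0 kcal/mol of the barrier at B3LYP-D3(BJ)/def2-SVP in eight of ten or more of these steps. This step's own sum, 4.8 kcal/mol, misses its barrier at B3LYP-D3(BJ)/def2-SVP by 1.6 kcal/mol: more than the allowance; taken as it is, the barrier at B3LYP/def2-SVP misses that at B3LYP-D3(BJ)/def2-SVP by 1.7 kcal/mol; this step is one of the 44 steps counted.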